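Which groups sit at the reacting atoms of `CC(=O)[CH:2]=[N+:8]=[N-:9].C/[CH:7]=[N:5]/C>>CC(=O)[C@H:2]1[N:8]=[N:9][N:5](C)[C@H:7]1C`? C2, the carbon of the diazo group, bears an acetyl group and one hydrogen. Its neighbour N8 carries a formal positive charge, and N9 at the end of the chain carries a formal negative charge. In the imine, C7 bears a methyl group and one hydrogen, and N5 bears a methyl group.

The step drawn here, read from left to right, is a 1,3-dipolar cycloaddition of a diazo compound to an imine.

Which atoms become bonded? Two bonds form: C2-C7 joins the two carbons, and N9-N5 joins the end nitrogen of the diazo group to the imine nitrogen.

What happens to the bonds drawn double at these atoms? C2-N8 drops to a single bond, and C7-N5 drops to a single bond.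

What is the product? It is `CC(=O)[C@H:2]1[N:8]=[N:9][N:5](C)[C@H:7]1C`, a five-membered ring with the sequence C2, N8, N9, N5, C7. N8 and N9 are joined by a double bond and carry no formal charge. C2 and C7 are drawn as stereocentres.

What is the shape of the transition state? At the saddle point, the reacting atoms form a ring of five atoms. The carbonyl group on C2 is s-trans, with its oxygen on the side of its bond to C2 away from the double bond C2-N8.

All barriers rest on electronic energies from B3LYP-D3(BJ)/def2-SVP; no structure was relaxed in a solvent model: each such model acts on the gas-phase geometries as they are; barriers are heights above the separated molecules.

This step's barrier is 23.1 kcal/mol in a conductor-like polarizable continuum model of acetonitrile and 22.2 kcal/mol in the SMD (solvation model based on density) continuum model of acetonitrile: the change of model shifts the barrier by -0.9 kcal/mol.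

In the class as counted, 65 steps, this change of model moves the barrier by -0.9 kcal/mol in the median; -1.5 kcal/mol to -0.4 kcal/mol covers eight of ten steps; this step is one of the counted; it lies within that span.

Where a further step of this class comes in, take 0.9 kcal/mol off its barrier in the conductor-like model of acetonitrile to estimate the one in the SMD model of acetonitrile; the margin on that is 0.6 kcal/mol, the farthest that the span runs from its median; the margin speaks of the shift alone and leaves open whether either model is right; with 0.6 kcal/mol of margin on 0.9 kcal/mol, eight cases of ten share the sign of the shift, while its size runs from -1.5 kcal/mol to -0.4 kcal/mol.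

For the step at hand, 23.1 kcal/mol less 0.9 kcal/mol gives 22.2 kcal/mol, the very value computed in the SMD model of acetonitrile, to the tenth; the barrier in the conductor-like model of acetonitrile, left as it is, lies 0.9 kcal/mol from the value computed in the SMD model of acetonitrile.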